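Notes to self on one forecast and how it compares with the calculation. What the forecaster could see: the two reactants, the product, the list of bonds that change, and the method to be used. What it could not see: any length, bond order, charge or energy from the calculation.

The structures, so I have them in one place. The reactants are `C/[CH:4]=[C:3](/C)N` and `[NH2:2][N:9]=[CH2:6]`. The product is `[H]/[N:2]=[N:9]/[CH2:6][C:3](C)(N)[CH2:4]C`, a single molecule. In the reactants, C3 carries an amino group and a methyl group and is double-bonded to C4, which carries the other methyl group. In the second molecule H2 sits on N2, N2 is single-bonded to N9, and N9 is double-bonded to the methylene carbon C6. Comparing reactants and product as drawn: C4-H2 forms, C3-C6 forms, N2-H2 breaks. N2-N9 rises to a double bond, C6-N9 drops to a single bond, and C3-C4 drops to a single bond. The reacting atoms H2, N2, N9, C6, C3 and C4 form a ring of six atoms at the transition state.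

Now the forecast. The forecaster reasoned that this is an ene-type step, with the molecule that gives up H2 as the ene partner and the carbon-carbon double bond as its counterpart. It thought that C6 would be the nucleophilic end of its molecule. The forecaster judged that the alkene is made electron rich by its amino group, so it expected a poor polarity match between the partners. It reasoned that bonding C6 to the amino-bearing carbon would make things harder. Against that, the forecaster argued that handing H2 to C4 with some proton character would suit this alkene, and that the positive character arising at C3 would be steadied by the amino group. To the forecaster this was only a partial compensation, and it expected a barrier in the range it associated with ene reactions of unactivated alkenes, shaded down a little for the way the energy is counted.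

On the look of the transition state, the forecaster reasoned from the energy balance. It thought that the new carbon-carbon single bond would be set against the cost of a high-energy product group and of the conjugation given up in both reactants. The forecaster concluded that the release of energy would be mild, so it expected a central transition state. For H2 it expected a roughly even sharing between N2 and C4. Given the proton-like transfer it pictured, the forecaster guessed that H2 would sit closer to N2 than to C4.

The energies are electronic energies at B3LYP-D3/TZVP in the gas phase, each side as the set optimised it, each molecule on its own: the energies and the saddle point come from the RGD1 data set, which assigned the saddle point to this reaction with a trained classifier and reports no path followed from it at a DFT level. Ours are the bond orders (Wiberg, IAO basis) and the IAO charges, at B3LYP-D3(BJ)/def2-SVP on the set's geometries.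

Geometry comes next, beginning with the hydrogen. The optimised saddle point has C4-H2 measuring 1.24 Å at the transition state. For this bond, the forecast of 1.42 Å for C4-H2 is 0.18 Å longer than the calculated value. On the other side of H2, the same structure shows N2-H2 measuring 1.49 Å. The forecast of 1.28 Å for N2-H2 is 0.21 Å shorter than the calculated value. The carbon-carbon contact appears as C3-C6 measuring 2.51 Å.

Bond orders tell how far each bond has changed. The computed values are C4-H2 with a bond order of 0.59, N2-H2 with a bond order of 0.32 and C3-C6 with a bond order of 0.23. As shares of the change: C4-H2 has made 62% of its change in bond order, and N2-H2 has made 65% of its change in bond order. For the carbon-carbon bond, C3-C6 has made 24% of its change in bond order. Two facts worth keeping: C4-H2 is further along than C3-C6 at the transition state, and at the transition state, N2-H2 is further along than C3-C6. The three bonds that only change order stand as N2-N9 with a bond order of 1.38 at the transition state, C6-N9 with a bond order of 1.58 and C3-C4 with a bond order of 1.22. Averaging over the changing bonds, the three forming and breaking bonds have made 50% of their change in bond order on average. Regarding the position of the saddle point, the blind forecast that the transition state would be central holds: this is a central transition state.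

Energies close the notes. Between the two sides the calculation finds a reaction energy that comes to -11.7 kcal/mol. For the back reaction there is a reverse barrier above the product that comes to 38.8 kcal/mol. In the forward direction the step has a 27.2 kcal/mol barrier above the separate reactants. Against that number, the blind forecast of 33.0 kcal/mol for the barrier lies 5.8 kcal/mol over the calculated value.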